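How high is the barrier of the step below at each of six levels of theory, with all structures optimised at one of them?

The structures as drawn are `C[N+:4](C)(C)[N-:3][C:6](=[O:7])[c:8]1cccc(Cl)c1>>C[N:4](C)C.Clc1ccc[c:8]([N:3]=[C:6]=[O:7])c1`. On the left, N4 carries three methyl groups and a formal positive charge, and it is bonded to N3, which carries a formal negative charge. N3 is also bonded to the acyl carbon C6. C6 bears the carbonyl oxygen O7 and, through C8, a benzene ring with a chlorine on it.

As drawn, from left to right, this step is a Curtius-type rearrangement of an N-acyl aminimide, the carbon group passing from the acyl carbon to nitrogen as the tertiary amine leaves.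

Reading the two sides against each other, C8-C6 breaks, N3-N4 breaks and C8-N3 forms, so one bond forms and two break. C6-N3 rises to a double bond. On the right the ring stands on N3, N4 has become a neutral amine with its three methyl groups, and the formal charges on the two nitrogens are gone.

The saddle point and the minima on both sides were optimised at B3LYP-D3(BJ)/def2-SVP in the gas phase, and every other level below is a single point on those structures. Three things are open. How high is the barrier at the level of the optimisation? What does each other level give for the barrier and the reaction energy? How far does each barrier lie from the first one?

For what follows, unless something else is named, an energy here is an electronic energy at B3LYP-D3(BJ)/def2-SVP in the gas phase, and a barrier is counted from the reactant at its lowest located minimum. For this step the calculation gives a barrier in electronic energy above the reactant at its lowest located minimum at B3LYP-D3(BJ)/def2-SVP in the gas phase that comes to 36.1 kcal/mol. The two sides are separated by a -17.4 kcal/mol reaction energy in electronic energy between the separate, relaxed molecules of the two sides at B3LYP-D3(BJ)/def2-SVP in the gas phase.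

The first change concerns the dispersion term alone. The level that leaves it out yields a barrier in electronic energy above the reactant at its lowest located minimum at B3LYP/def2-SVP//B3LYP-D3(BJ)/def2-SVP in the gas phase that comes to 34.0 kcal/mol. Beside that barrier stands a -25.1 kcal/mol reaction energy in electronic energy between the separate, relaxed molecules of the two sides at B3LYP/def2-SVP//B3LYP-D3(BJ)/def2-SVP in the gas phase. Put the other way round, at B3LYP-D3(BJ)/def2-SVP, in electronic energy, the D3(BJ) dispersion term raises the barrier, counted from the reactant at its lowest located minimum, by 2.1 kcal/mol.

Two other basis sets come next. The first of them brings a barrier in electronic energy above the reactant at its lowest located minimum at B3LYP-D3(BJ)/6-31G(d)//B3LYP-D3(BJ)/def2-SVP in the gas phase that comes to 34.7 kcal/mol, and with it comes a -13.6 kcal/mol reaction energy in electronic energy between the separate, relaxed molecules of the two sides at B3LYP-D3(BJ)/6-31G(d)//B3LYP-D3(BJ)/def2-SVP in the gas phase. As a shift, going from B3LYP-D3(BJ)/def2-SVP to B3LYP-D3(BJ)/6-31G(d)//B3LYP-D3(BJ)/def2-SVP, in electronic energy in the gas phase, lowers the barrier, counted from the reactant at its lowest located minimum, by 1.4 kcal/mol. The second basis set brings a barrier in electronic energy above the reactant at its lowest located minimum at B3LYP-D3(BJ)/def2-TZVP//B3LYP-D3(BJ)/def2-SVP in the gas phase that comes to 33.0 kcal/mol, and the two sides then stand at a -19.3 kcal/mol reaction energy in electronic energy between the separate, relaxed molecules of the two sides at B3LYP-D3(BJ)/def2-TZVP//B3LYP-D3(BJ)/def2-SVP in the gas phase. Here going from B3LYP-D3(BJ)/def2-SVP to B3LYP-D3(BJ)/def2-TZVP//B3LYP-D3(BJ)/def2-SVP, in electronic energy in the gas phase, lowers the barrier, counted from the reactant at its lowest located minimum, by 3.1 kcal/mol.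

The last two levels change the functional, and one of them changes the basis set as well. The first has a barrier in electronic energy above the reactant at its lowest located minimum at PBE0-D3(BJ)/def2-SVP//B3LYP-D3(BJ)/def2-SVP in the gas phase that comes to 39.8 kcal/mol, paired with a -14.7 kcal/mol reaction energy in electronic energy between the separate, relaxed molecules of the two sides at PBE0-D3(BJ)/def2-SVP//B3LYP-D3(BJ)/def2-SVP in the gas phase. As a shift, going from B3LYP-D3(BJ)/def2-SVP to PBE0-D3(BJ)/def2-SVP//B3LYP-D3(BJ)/def2-SVP, in electronic energy in the gas phase, raises the barrier, counted from the reactant at its lowest located minimum, by 3.7 kcal/mol. The second has a barrier in electronic energy above the reactant at its lowest located minimum at M06-2X/6-311+G(d,p)//B3LYP-D3(BJ)/def2-SVP in the gas phase that comes to 40.8 kcal/mol, paired with a -13.1 kcal/mol reaction energy in electronic energy between the separate, relaxed molecules of the two sides at M06-2X/6-311+G(d,p)//B3LYP-D3(BJ)/def2-SVP in the gas phase. For this final level, going from B3LYP-D3(BJ)/def2-SVP to M06-2X/6-311+G(d,p)//B3LYP-D3(BJ)/def2-SVP, in electronic energy in the gas phase, raises the barrier, counted from the reactant at its lowest located minimum, by 4.7 kcal/mol.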